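The question is how high the barrier of this step is, and how far that number differs from level to level on the same optimised structures. In `C[CH:5]=[O:3]` the carbonyl carbon C5 carries a methyl group and a hydrogen, and O3 is its oxygen. In `N[CH2:4][CH:7](O)[OH:9]` the methylene carbon C4 carries the amino group and is joined to C7, and C7 carries two hydroxyl groups, one of which is O9 with its hydrogen H9. The other side of the arrow holds `O[CH:7]=[O:9]` and `C[CH:5]([OH:3])[CH2:4]N`.

Reading the two sides against each other, C4-C5 forms and H9-O3 forms, while C7-C4 breaks and O9-H9 breaks. C7-O9 rises to a double bond and C5-O3 drops to a single bond. At the saddle point the reacting atoms form a ring of six atoms, running through C4, C5, O3, H9, O9 and C7. The saddle point and the minima on both sides were optimised at B3LYP-D3(BJ)/def2-SVP, and every other level here is a single point on those structures.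

How high is this saddle point, and what is the reaction energy? What do the other levels give for the same two quantities? Energies are given in electronic energy at B3LYP-D3(BJ)/def2-SVP in the gas phase, unless something else is named, and a barrier is counted from the separated molecules. The calculation finds a barrier in electronic energy above the separated molecules at B3LYP-D3(BJ)/def2-SVP in the gas phase that comes to 52.8 kcal/mol. The reaction itself shows a -12.4 kcal/mol reaction energy in electronic energy between the separate, relaxed molecules of the two sides at B3LYP-D3(BJ)/def2-SVP in the gas phase.

Next comes the level with its dispersion term removed. This single point yields a barrier in electronic energy above the separated molecules at B3LYP/def2-SVP//B3LYP-D3(BJ)/def2-SVP in the gas phase that comes to 58.7 kcal/mol. For the reaction it has a -12.1 kcal/mol reaction energy in electronic energy between the separate, relaxed molecules of the two sides at B3LYP/def2-SVP//B3LYP-D3(BJ)/def2-SVP in the gas phase. At B3LYP-D3(BJ)/def2-SVP, in electronic energy, the D3(BJ) dispersion term lowers the barrier, counted from the separated molecules, by 5.9 kcal/mol.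

Two further single points on the same structures remain. What does the first of them give? The saddle point carries a barrier in electronic energy above the separated molecules at M06-2X/def2-TZVP//B3LYP-D3(BJ)/def2-SVP in the gas phase that comes to 60.8 kcal/mol. The reaction has a -11.4 kcal/mol reaction energy in electronic energy between the separate, relaxed molecules of the two sides at M06-2X/def2-TZVP//B3LYP-D3(BJ)/def2-SVP in the gas phase. Set against B3LYP-D3(BJ)/def2-SVP, M06-2X/def2-TZVP//B3LYP-D3(BJ)/def2-SVP raises the barrier, counted from the separated molecules, by 8.0 kcal/mol, both in electronic energy in the gas phase.

And the second? Its single point on the same structures yields a barrier in electronic energy above the separated molecules at ωB97M-V/def2-TZVP//B3LYP-D3(BJ)/def2-SVP in the gas phase that comes to 62.6 kcal/mol. For the reaction there is a -11.8 kcal/mol reaction energy in electronic energy between the separate, relaxed molecules of the two sides at ωB97M-V/def2-TZVP//B3LYP-D3(BJ)/def2-SVP in the gas phase. Set against B3LYP-D3(BJ)/def2-SVP, ωB97M-V/def2-TZVP//B3LYP-D3(BJ)/def2-SVP raises the barrier, counted from the separated molecules, by 9.7 kcal/mol, both in electronic energy in the gas phase.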